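`CCO[C:9](=[CH2:8])[CH2:6][S@@:4](C)=[O:1]>>CCO[C:9]([CH2:8][O:1][S:4]C)=[CH2:6]`

`C[S@:4]([CH2:6][C:9](C=O)=[CH2:8])=[O:1]>>C[S:4][O:1][CH2:8][C:9](C=O)=[CH2:6]`

As drawn, from left to right, either reaction is a [2,3]-sigmatropic rearrangement of an allylic sulfoxide or selenoxide (the Mislow-Evans type).

The ethoxy member and the formyl member share one reacting frame: a sulfoxide sulfur, S4, carries a methyl group, the oxygen O1 and the methylene carbon C6, and C6 is joined to C9, which is double-bonded to the terminal methylene carbon C8. In both reactions one bond forms, C8-O1, and one breaks, C6-S4. C9-C6 rises to a double bond, while C8-C9 and S4-O1 each drop to a single bond. The one group that differs stands on C9: an ethoxy group, attached through its oxygen, in the ethoxy member, and a formyl group, attached through its carbon, in the formyl member. C9 neither gains nor loses a bond to another atom; it is the direct neighbour of C6 and C8, which do. Each product is an allylic sulfenate ester: S4 keeps its methyl group and is bonded to O1, O1 to C8, and C8 to C9, with C6 now the terminal methylene carbon.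

Either member's barrier starts from the reactant at its lowest located minimum; one set of geometries, from B3LYP-D3(BJ)/def2-SVP, serves both kinds of energy, and the harmonic frequencies come from there too; every barrier below is computed at B3LYP-D3(BJ)/def2-SVP in the gas phase; a gap is called only where it is larger than 1.0 kcal/mol; for the free energies every molecule counts as an ideal gas at 1 atm and 298.15 K.

The ethoxy member's barrier stands at 17.0 kcal/mol and the formyl member's at 13.2 kcal/mol in electronic energy: the formyl member has the lower barrier, by 3.8 kcal/mol.

In free energy, the ethoxy member has a barrier of 17.8 kcal/mol and the formyl member one of 12.9 kcal/mol; the formyl member's is the lower by 4.9 kcal/mol.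

Between electronic energy and free energy the two barriers move by +0.8 kcal/mol (the ethoxy member) and -0.3 kcal/mol (the formyl member); taken as the formyl member's barrier less the ethoxy member's, the gap is -3.8 kcal/mol in electronic energy and -4.9 kcal/mol in free energy, a move of 1.1 kcal/mol.

Across 155 counted pairs of 130 reactions in this class, a single barrier moves by a median of 0.3 kcal/mol, the gap of a pair by a median of 0.4 kcal/mol, signs left aside; eight of ten gaps stay within 1.0 kcal/mol; of the 99 pairs with a called gap in electronic energy the order is the same in free energy for 86, the other way round for none and too close to call for 13; this pair is one of those counted.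

Should a further pair of this class come up, carry the gap over from electronic energy to free energy unchanged and allow 1.0 kcal/mol, which covers eight cases of ten; a barrier by itself moves by 0.3 kcal/mol in the median, no further than a gap (0.4 kcal/mol); these numbers leave aside how near the harmonic treatment comes to the truth.

With 1.1 kcal/mol, the move of this pair's gap lies beyond the allowance of 1.0 kcal/mol; and the order stands: the lower barrier is the formyl member's in electronic energy and in free energy.

How often such an estimate holds was counted on some computed cases of the class; for further cases it may hold less often.

Oxidised sulfur needs a larger basis than def2-SVP. Outside that comparison, on the same geometries, the more reliable ωB97M-V/def2-TZVP gives electronic barriers of 32.8 kcal/mol for the ethoxy member and 24.2 kcal/mol for the formyl member.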